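The azide `COC(=O)[N:8]=[N+:4]=[N-:3]` is a chain of three nitrogens: N8 carries the ester group, N4 carries the formal positive charge, and the bare terminal nitrogen N3 carries the formal negative charge. The alkene `CCO[C:6](C)=[CH2:1]` has an ethoxy group and a methyl group on C6, while C1 is an unsubstituted methylene end. Each partner thus has two unlike ends, so two different five-membered rings can be drawn from the same pair of molecules.

The first way of joining them is the path with the substituted carbon at terminal nitrogen, `COC(=O)[N:8]=[N+:4]=[N-:3].CCO[C:6](C)=[CH2:1]>>CCO[C@@:6]1(C)[N:3]=[N:4][N:8](C(=O)OC)[CH2:1]1`, where N8-C1 and N3-C6 form. The second is the path with the substituted carbon at substituted nitrogen, `COC(=O)[N:8]=[N+:4]=[N-:3].CCO[C:6](C)=[CH2:1]>>CCO[C@@:6]1(C)[N:8](C(=O)OC)[N:4]=[N:3][CH2:1]1`, where N8-C6 and N3-C1 form. On either path C1-C6 drops to a single bond, and N8-N4 drops to a single bond as well. The two rings differ in what stands beside the ester-bearing nitrogen: a methylene carbon in `CCO[C@]1(C)CN(C(=O)OC)N=N1`, and the carbon with the ethoxy and methyl groups in `CCO[C@]1(C)CN=NN1C(=O)OC`.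

From the structures one would expect the ethoxy and methyl groups on C6 to push electron density onto C1, and that would make C1 the nucleophilic end. C6 should then be the carbon able to carry positive charge, with help from the oxygen lone pair of the ethoxy group. The forecaster reasoned that the ester group on N8 would pull electron density out of the azide chain, and that N3 would be left as the best acceptor for a nucleophilic carbon. N8 should then close onto the electron-poor carbon. The forecaster judged that joining C6 to N3 and C1 to N8 would fight the polarization of both partners. The methyl and ethoxy groups on C6 would end up beside the nitrogen bearing the ester, and the forecaster thought that this would soften the electronic preference without overturning it. The forecaster expected that the substituted carbon at substituted nitrogen path would have the lower barrier, and it guessed a definite size for the gap.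

Unless something else is named, barriers are counted from the separated molecules and given in electronic energy, in the gas phase, at ωB97M-V/def2-TZVP//B3LYP-D3(BJ)/def2-SVP. Concerning the direction of addition, the blind forecast that the substituted carbon at substituted nitrogen path would have the lower barrier holds: the barrier in electronic energy above the separated molecules at ωB97M-V/def2-TZVP//B3LYP-D3(BJ)/def2-SVP in the gas phase on the substituted carbon at terminal nitrogen path, 26.7 kcal/mol, is higher than that on the substituted carbon at substituted nitrogen path, 18.5 kcal/mol. The blind forecast of 4.0 kcal/mol for the gap by which the substituted carbon at substituted nitrogen path would lie below the other, both barriers taken in electronic energy above the separated molecules at ωB97M-V/def2-TZVP//B3LYP-D3(BJ)/def2-SVP in the gas phase, came out 4.2 kcal/mol too small. In the calculation, the barrier in electronic energy above the separated molecules at ωB97M-V/def2-TZVP//B3LYP-D3(BJ)/def2-SVP in the gas phase of the substituted carbon at terminal nitrogen path lies 8.2 kcal/mol above that of the substituted carbon at substituted nitrogen path. The substituted carbon at substituted nitrogen path is favoured over the substituted carbon at terminal nitrogen path, of the paths computed.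

What do the two saddle points look like? Each holds the reacting atoms in a ring of five, made up of N8, N4, N3, C6 and C1. The transition state is early in both paths. By bond order is meant the Wiberg bond order in the IAO basis, at B3LYP-D3(BJ)/def2-SVP.

The optimised structure with N3 facing C6 has lengths of 2.12 Å for N8-C1 and 2.17 Å for N3-C6 at the transition state of the substituted carbon at terminal nitrogen path. Its bond orders give a second view of the same two contacts: N8-C1 has made 35% of its change in bond order, and N3-C6 has made 35% of its change in bond order.

The rival structure, with N3 facing C1, has lengths of 2.41 Å for N8-C6 and 2.04 Å for N3-C1 at the transition state of the substituted carbon at substituted nitrogen path. Turning again to bond orders, N8-C6 has made 18% of its change in bond order, and N3-C1 has made 42% of its change in bond order. Comparing these two contacts within the one structure, at the transition state of the substituted carbon at substituted nitrogen path, N3-C1 is further along than N8-C6.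

The two paths end at the ring products drawn above. For these rings, the reaction energy in electronic energy between the separate, relaxed molecules of the two sides at ωB97M-V/def2-TZVP//B3LYP-D3(BJ)/def2-SVP in the gas phase on the substituted carbon at substituted nitrogen path, -29.5 kcal/mol, is lower than that on the substituted carbon at terminal nitrogen path, -28.3 kcal/mol. Finally, the barrier in electronic energy above the separated molecules at B3LYP-D3(BJ)/def2-SVP in the gas phase on the substituted carbon at substituted nitrogen path, 10.2 kcal/mol, is lower than that on the substituted carbon at terminal nitrogen path, 18.7 kcal/mol.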